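A: Which bonds have to be made and broken in `[CH:2]#[N+:6][CH2-:8].c1ccc(CC[C:9]#[CH:5])cc1>>c1ccc(CC[C:9]2=[CH:5][CH2:8][N:6]=[CH:2]2)cc1`, and what barrier does the step have?

B: The drawing breaks no bond outright, and two bonds have to be made, C2-C9 and C8-C5. As drawn, from left to right, this step is a 1,3-dipolar cycloaddition of a nitrile ylide to an alkyne. Take the ylide atom by atom. It is a chain of three heavy atoms. C2 carries one hydrogen and is joined by a triple bond to N6. N6 bears a formal positive charge and is joined by a single bond to C8, a methylene end with a formal negative charge. The alkyne is terminal: C5 carries one hydrogen, and C9 carries a two-carbon chain that ends in a phenyl ring. C2 of the ylide joins the chain-bearing C9, and the methylene end C8 joins the hydrogen-bearing C5. C9-C5 is triple in the alkyne and double in the product. The carbon-nitrogen triple bond of the ylide is likewise drawn double in the product. Both formal charges are gone there, in a five-membered ring that runs C2, C9, C5, C8, N6.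

Every structure stays as optimised in the gas phase; a solvent model changes the energy alone; the barriers told here are electronic energies, all at B3LYP-D3(BJ)/def2-SVP; the zero of every barrier is the separated molecules. This step has a barrier of 5.4 kcal/mol in the gas phase and one of 7.2 kcal/mol in a conductor-like polarizable continuum model of toluene: a change of +1.8 kcal/mol. In the class as counted, 305 steps, the barrier shifts by a median of +1.0 kcal/mol, in eight of ten steps by +0.6 kcal/mol to +1.4 kcal/mol; this step is one of the counted; it lies above that span. For a further step that belongs to this class, to get the barrier in the conductor-like model of toluene, add 1.0 kcal/mol to the one in the gas phase; the margin that goes with the estimate is 0.4 kcal/mol, the farthest that the span runs from its median; what the margin covers is the shift's spread among the counted steps, not a model's error. Taking this step as the case, 5.4 kcal/mol plus 1.0 kcal/mol is 6.4 kcal/mol; in the conductor-like model of toluene the calculation finds 7.2 kcal/mol; the two lie 0.8 kcal/mol apart, outside the margin; had nothing been added, 1.8 kcal/mol would lie between the two.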